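Groups at the reacting atoms, straight from the drawing: `C[CH:3]=[CH2:2].C#C[C:7](C)([OH:8])[CH3:4]>>C#C[C:7](C)=[O:8].C[CH:3]([CH3:2])[CH3:4]`. Steps of two public data sets, computed anew, with the same pattern of forming, breaking and order-changing bonds between the same elements make up its class.

Propene is the alkene partner. C3 carries a methyl group and one hydrogen, and C2 is the methylene end with its two hydrogens. The other partner is a tertiary alcohol with four groups on C7: the hydroxyl oxygen O8, which holds H8; an ethynyl group; the methyl carbon C4; and a second methyl group with no label. Nothing carries a formal charge in any of the four species, which is worth noting down so I stop looking for ions here.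

Now the bookkeeping. Two bonds form, C2-H8 and C3-C4, and two break, H8-O8 and C4-C7. So the hydroxyl hydrogen H8 moves from O8 to C2, and the methyl carbon C4 moves from C7 to C3: each alkene carbon picks up one new partner, and both partners come off the alcohol. C7-O8 rises to a double bond, and C3-C2 drops to a single bond. Neither of those two atom pairs comes apart. At the saddle point the reacting atoms form a ring of six atoms, running H8, O8, C7, C4, C3, C2 and back to H8. The ethynyl group stays as drawn, and so do the methyl group on C3 and the unlabelled methyl group on C7.

New in the products: a ketone at C7, with O8 as its carbonyl oxygen, and a saturated branched alkane, isobutane, whose C3 carries three methyl groups, C2 and C4 among them, plus its one hydrogen.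

Counted from the separated molecules: electronic energies, gas phase, geometries from B3LYP-D3(BJ)/def2-SVP throughout. From M06-2X/def2-TZVP to ωB97M-V/def2-TZVP this step's barrier goes from 86.6 kcal/mol to 86.5 kcal/mol: by -0.1 kcal/mol. The class's own record, 68 steps computed alike: a median move of -0.3 kcal/mol, eight of ten from -1.1 kcal/mol to +1.4 kcal/mol: this step lies inside that span. Between M06-2X/def2-TZVP and ωB97M-V/def2-TZVP the class's median move is small, -0.3 kcal/mol: on a next step of this class computed alike it is the allowance that counts: 1.7 kcal/mol around the barrier at M06-2X/def2-TZVP with the median added, as in eight of ten or more of these steps. This step's own sum, 86.3 kcal/mol, misses its barrier at ωB97M-V/def2-TZVP by 0.2 kcal/mol: within the allowance; with nothing added the two barriers lie 0.1 kcal/mol apart; this step is one of the 68 steps counted.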